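`C=C([CH:6]=[C:1]=[CH2:5])[N:2](C)O`

The bonds to make and to rework are N2-C1 and C1-C6, in this reaction: `C=C([CH:6]=[C:1]=[CH2:5])[N:2](C)O>>C=C1[CH-:6][C:1](=[CH2:5])[N+:2]1(C)O`. This step is classed by the bonds that change in it: a carbon-nitrogen bond forms and a carbon-carbon double bond becomes a single bond; the other members are steps that start from one molecule, taken from a public data set and computed anew, that share this pattern. The class takes in which changing bonds share an atom and leaves out all else in a structure; in size the members go up to 10 non-hydrogen atoms.

The starting molecule is an allene with a nitrogen-bearing alkene on one end. C5, C1 and C6 make up the allene chain, with C5 as its methylene end and C1 as its middle carbon. C6 carries one hydrogen and is joined to an unlabelled carbon, which bears a terminal methylene group through a double bond. That same unlabelled carbon holds N2. The nitrogen is neutral as drawn and has three single bonds: one to the unlabelled carbon, one to a methyl group and one to a hydroxyl group. In the step, N2 attacks the middle carbon of the allene, and N2-C1 forms. C1-C6 drops to a single bond. The product has a new four-membered ring made of N2, C1, C6 and the unlabelled carbon. N2 now bears a formal positive charge, C6 bears a formal negative charge, and C1 carries the methylene end C5 outside the ring.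

The geometries come from B3LYP-D3(BJ)/def2-SVP; the barriers, electronic energies in the gas phase, count from the minimum at the reactant end of the path. 34.7 kcal/mol at B3LYP/def2-SVP, 33.5 kcal/mol at B3LYP-D3(BJ)/def2-SVP: this step's barrier moves by -1.2 kcal/mol between the two. The class's own record, 96 steps computed alike: a median move of -0.4 kcal/mol, eight of ten from -1.3 kcal/mol to +0.4 kcal/mol: this step lies inside that span. In the median the class hardly moves, by -0.4 kcal/mol: what matters is the allowance; the barrier at B3LYP-D3(BJ)/def2-SVP of a next step computed alike is estimated by its barrier at B3LYP/def2-SVP with the class's median added, give or take 0.9 kcal/mol: it held in eight of ten or more of these steps. If nothing is added, this step's barrier at B3LYP/def2-SVP is 1.2 kcal/mol off the one at B3LYP-D3(BJ)/def2-SVP; once the median is added the distance is 0.8 kcal/mol (the sum: 34.3 kcal/mol): within the allowance. The 96 steps counted include this step.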